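Which bonds have to be made and which lost in `C1[CH:7]=[CH:4][CH:9]=[CH:8]1.CCOC(=O)[C:2]#[C:1]CC>>CCOC(=O)[C:2]1=[C:1](CC)[C@@H:7]2C[C@H:8]1[CH:9]=[CH:4]2`?

As drawn, from left to right, this step is a Diels-Alder reaction with an alkyne as the dienophile. Turning an acyl group about its bond to the alkyne carbon can give more than one saddle point, and only one of them is given here, so its barrier is not shown to be the lowest; in a check of twelve reactions of ester and ketone alkynes (b3lyp-d3bj with def2-svp, three starts each, one group turned) two or three were found, the next about as high as the lowest on ten.

The bonds to be made are C7-C1 and C8-C2, and no pair of bonded atoms comes apart. C7-C4 and C9-C8, double bonds on the left, drop to single bonds, and C4-C9 rises to a double bond. C1-C2 is a triple bond on the left and a double bond on the right. The diene is cyclopentadiene, `[CH:4]1=[CH:7]C[CH:8]=[CH:9]1`, a ring of five carbons with one methylene carbon. Its diene ends are C7 and C8, each bearing one hydrogen and each bonded to that methylene carbon. The alkyne, `CC[C:1]#[C:2]C(=O)OCC`, has two different ends: C2 bears an ethyl ester group through the carbonyl carbon, and C1 bears an ethyl group. The product, `CCOC(=O)[C:2]1=[C:1](CC)[C@H:7]2[CH:4]=[CH:9][C@@H:8]1C2`, is a norbornadiene. C7, C1, C2, C8, C9 and C4 make up its ring, and the methylene carbon bridges C7 and C8 across that ring. C7 and C8 are the two bridgehead carbons, and each is a stereocentre in the product.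

A reaction energy is the difference between the separate, relaxed molecules of the two sides; the two levels differ in how the energy is computed, not in the structures: the geometries are those of B3LYP-D3(BJ)/def2-SVP; the energies are electronic, in the gas phase. For this step the calculation gives a reaction energy of -41.3 kcal/mol at B3LYP-D3(BJ)/def2-SVP and of -33.0 kcal/mol at B3LYP-D3(BJ)/def2-TZVP; the shift is +8.3 kcal/mol. In this class, with 393 steps counted, the same change of level shifts the reaction energy by +7.1 kcal/mol in the median, by +5.3 kcal/mol to +9.3 kcal/mol in eight of ten; this step is not among those counted; it lies inside that span. As to a further step of the class, the reaction energy at B3LYP-D3(BJ)/def2-TZVP is estimated as the one at B3LYP-D3(BJ)/def2-SVP plus 7.1 kcal/mol, give or take 2.2 kcal/mol (how far that span reaches from its median); such a margin covers the move from one level to the other and says nothing of the error left at the second. On this step: -41.3 kcal/mol plus 7.1 kcal/mol gives -34.2 kcal/mol; at B3LYP-D3(BJ)/def2-TZVP the calculation gives -33.0 kcal/mol, a gap of 1.2 kcal/mol, inside the margin; if the 7.1 kcal/mol is left out, the gap comes to 8.3 kcal/mol.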